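The reactant on the left of `COC/[C:3]([CH3:1])=[CH:4]/[C:5](C)=[O:8]>>COC[C:3](=[CH2:1])/[CH:4]=[C:5](/C)[OH:8]` carries these groups: C3 bears the methyl carbon C1 and a methoxymethyl group, C4 bears one hydrogen, and C5 bears a second methyl group and the carbonyl oxygen O8. C3 and C4 are joined by the carbon-carbon double bond. The step drawn here, read from left to right, is a [1,5] sigmatropic shift of hydrogen from a methyl group, cis to the carbonyl group, to the oxygen of an enone or enal, giving a dienol. The reacting atoms make up the chain C1, C3, C4, C5, O8. The hydrogen that travels is H1, one of the three on C1. H1-C1 breaks and H1-O8 forms. Along the chain, C1-C3 rises to a double bond, C3-C4 drops to a single bond, C4-C5 rises to a double bond, and C5-O8 drops to a single bond. In the product `[CH2:1]=[C:3](/[CH:4]=[C:5](/C)[OH:8])COC`, C1 is a methylene end and O8 is a hydroxyl oxygen bearing the former H1. Gas phase, electronic energies, barriers from the reactant at its lowest located minimum; the geometries come from B3LYP-D3(BJ)/def2-SVP. This step's barrier is 27.1 kcal/mol at B3LYP-D3(BJ)/def2-SVP and 29.7 kcal/mol at ωB97M-V/def2-TZVP: it moves by +2.6 kcal/mol. The 225 steps of its class computed alike show +2.9 kcal/mol in the median for that change, eight of ten between +2.1 kcal/mol and +3.7 kcal/mol: this step lies inside that span. The class's median added to the barrier at B3LYP-D3(BJ)/def2-SVP estimates the barrier at ωB97M-V/def2-TZVP for a next step computed alike, 0.8 kcal/mol being the allowance: the sum lay that near in eight of ten or more of the steps counted. This step's own barriers, 27.1 kcal/mol at B3LYP-D3(BJ)/def2-SVP and 29.7 kcal/mol at ωB97M-V/def2-TZVP, differ by 2.6 kcal/mol; once the median is added the distance is 0.3 kcal/mol (the sum: 30.0 kcal/mol): within the allowance. This step belongs to the 225 steps counted.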